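How far along its path does the saddle point of this step lie, and where does that put the step among the others of its class? The groups at the reacting atoms can be read off the structures as drawn: `O=Cc1cc[c:5]([O:8]/[CH:4]=[N:2]/c2ccccc2)cc1>>O=Cc1cc[c:5]([N:2](c2ccccc2)[CH:4]=[O:8])cc1`. On the left, C5 is a carbon of a benzene ring, and the ring position para to C5 carries a formyl group. The two ring carbons next to C5 bear hydrogen and no other substituent. C5 is bound to O8, and O8 is bound to C4. C4 bears one hydrogen and carries no carbon group of any kind. A double bond joins C4 to N2, and N2 carries an unsubstituted phenyl group. The reactant is thus an aryl imidate of formic acid, with the formyl-bearing ring on oxygen and the phenyl group on nitrogen. On the right, the same ring stands on N2, N2 still carries the phenyl group, and C4 with its hydrogen is now a formyl carbon double-bonded to O8. The product is a formamide with two different aryl groups on its nitrogen. As drawn, from left to right, this step is a Chapman rearrangement.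

Reactant and product are isomers: one molecule goes in, one comes out, and every atom is kept. Four bonds change. C5-N2 forms. C5-O8 breaks. O8-C4 rises to a double bond, and C4-N2 drops to a single bond. The ring carbon C5 exchanges O8 for N2 as its neighbour, and both of these atoms stay bound to C4 on both sides of the reaction. Counting neighbours makes the change plain. N2 has two neighbours in the reactant, C4 and a phenyl carbon, and three in the product. O8 has two neighbours in the reactant, C5 and C4, and one in the product. C4 keeps three neighbours, namely O8, N2 and its hydrogen. C5 also keeps three: two ring carbons, and O8 on the left or N2 on the right. The formyl group on the ring and the phenyl group on N2 stand unchanged on both sides.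

Energies are electronic, at B3LYP-D3(BJ)/def2-SVP in the gas phase, counted from the minimum at the reactant end of the path; how far a bond has come means the share made of its change in Wiberg bond order between the path's two ends. The step has a barrier of 41.6 kcal/mol and a reaction energy of -17.6 kcal/mol. The saddle point in numbers: C5-N2 1.81 Å (bond order 0.53) and C5-O8 1.69 Å (bond order 0.59). There the two forming and breaking bonds have come 46% of their way on the mean; in its class, 111 steps computed alike, the median is 46% and eight of ten lie between 45% and 47%: this step lies at that median. Up to a reaction energy of -18.7 kcal/mol, their median, these steps make up the more downhill half, with saddle points at a median of 46%; the other half at 46%: within a point of each other: in this class the two halves do not part; this step is of the less downhill half. Beside two other classes computed alike, from the most downhill on, each with its median reaction energy and the median of how far the bonds have come at its saddle points: a 1,3-dipolar cycloaddition of a nitrile oxide to an alkene, 1,474 steps: -34.6 kcal/mol, 26%; this step's class, 111 steps: -18.7 kcal/mol, 46%; a 1,3-silyl shift of an allylsilane, 45 steps: +4.2 kcal/mol, 52%. On a next step of this step's class allow for one point to either side of the class's median: eight of ten or more of its steps lie within that. At the more reliable ωB97M-V/def2-TZVP the median reaction energy for the 1,3-dipolar cycloaddition of a nitrile oxide to an alkene would be about -45 kcal/mol in place of -34.6 kcal/mol.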